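Read the bonds to be made and broken off the drawn reaction, `N[C:4](O)=[O:6].O=[C:3](O)[NH2:8]>>N[C:4](O)([O:6][C:3](=O)O)[NH2:8]`: C4-N8 and O6-C3 are the new ones, and C3-N8 is lost. Steps of two public data sets, computed anew, with the same pattern of forming, breaking and order-changing bonds between the same elements make up its class.

Both reactants are the same molecule, carbamic acid: a single carbon carrying an amino group, a hydroxyl group and a doubly bonded oxygen. Only the labels tell the two apart. In one molecule the reacting atoms are the carbon C4 and its doubly bonded oxygen O6. The amino group and the hydroxyl group on C4 carry no label and stay where they are. In the other molecule the reacting atoms are the carbon C3 and N8, the nitrogen of its amino group. The hydroxyl group and the doubly bonded oxygen on C3 carry no label and stay on that carbon.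

The step is an exchange of partners. N8 moves from C3 to C4, and O6 keeps its bond to C4 while taking on C3 as a second neighbour. C4-O6 drops to a single bond. N8 keeps both of its hydrogens, and no hydrogen changes place anywhere in the step. At the saddle point the reacting atoms C3, N8, C4 and O6 form a ring of four atoms.

The two molecules end up as one, with nothing split off. New in the product is the oxygen bridge: O6 now links C4 to C3. C4 now bears two amino groups, a hydroxyl group and O6, and C3 bears O6 where it had N8.

Geometries from B3LYP-D3(BJ)/def2-SVP; on them electronic energies in the gas phase, barriers from the separated molecules. This step's barrier reads 61.7 kcal/mol at B3LYP/def2-SVP and 56.9 kcal/mol at B3LYP-D3(BJ)/def2-SVP, a move by -4.8 kcal/mol. Of its class 121 steps are computed alike: for them that move has a median of -5.4 kcal/mol, and eight of ten lie between -7.3 kcal/mol and -4.1 kcal/mol: this step lies inside that span. The barrier at B3LYP/def2-SVP with the class's median added came within 1.9 kcal/mol of the barrier at B3LYP-D3(BJ)/def2-SVP in eight of ten or more of these steps: allow for as much on a next step of the class. This step's own sum, 56.3 kcal/mol, misses its barrier at B3LYP-D3(BJ)/def2-SVP by 0.6 kcal/mol: within the allowance; taken as it is, the barrier at B3LYP/def2-SVP misses that at B3LYP-D3(BJ)/def2-SVP by 4.8 kcal/mol; this step is itself among the 121 steps counted.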